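Both partners bring a ring close to the reacting atoms, as the drawn reaction shows: `O=C1CC[N+:5](=[CH2:7])[N-:4]1.C1CC1[CH:3]=[CH2:6]>>O=C1CC[N:5]2[CH2:7][CH2:6][C@H:3](C3CC3)[N:4]12`. The dipole is a five-membered ring of two nitrogens, two methylene groups and a carbonyl carbon. N4 bears the formal negative charge and is bonded to that carbonyl carbon; its ring neighbour N5 bears the formal positive charge and holds the exocyclic methylene carbon C7 by a double bond. On the alkene, C3 bears a cyclopropyl group and C6 is the unsubstituted methylene end. As drawn, from left to right, this step is a 1,3-dipolar cycloaddition of an azomethine imine to an alkene.

Two bonds form, C7-C6 and N4-C3. C7-N5 drops to a single bond, and C6-C3 drops to a single bond. The formal charges on N4 and N5 are gone in the drawn product, where C3 is a stereocentre still carrying its cyclopropyl ring. That product, `O=C1CCN2CC[C@H](C3CC3)N12`, consists of two five-membered rings that share the bond between the two nitrogens. The transition state on this path has the endo shape, with the cyclopropyl group as the reference group. The drawings alone leave open where that transition state lies along the path, how far the forming bonds have come there, and how high it stands.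

Two conventions apply to all that comes next. Unless something else is named, an energy here is an electronic energy at B3LYP-D3(BJ)/def2-SVP in the gas phase and a barrier is counted from the complex of the two partners. The bond orders are of Wiberg's kind, in the IAO basis.

The atoms to watch are the four that gain a new bond: C7, C6, N4 and C3. At 26% of the stretch of the path in which the bonds change, the electronic energy at B3LYP-D3(BJ)/def2-SVP in the gas phase is 8.4 kcal/mol above the complex of the two partners, with C7-C6 at 2.38 Å (bond order 0.19), N4-C3 at 2.51 Å (0.12). Where does the transition state lie? 42% of the stretch of the path in which the bonds change lies before the transition state. How far have the two forming bonds come at that point? At the transition state the two forming bonds stand, on average, at 34% of their change in bond order; under 40% counts as early and over 60% as late, so it is early; the per cent of the stretch measures something else, the place on the way. How high does the transition state stand? The calculation puts the climb at an 11.0 kcal/mol barrier in electronic energy above the complex of the two partners at B3LYP-D3(BJ)/def2-SVP in the gas phase. Right beside it stands a 15.0 kcal/mol barrier in electronic energy above the complex of the two partners at ωB97M-V/def2-TZVP//B3LYP-D3(BJ)/def2-SVP in the gas phase. Along the path the bonds change in one stage.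

Now C7-C6 and N4-C3 once more. At 99% of the stretch of the path in which the bonds change, the electronic energy at B3LYP-D3(BJ)/def2-SVP in the gas phase is 21.9 kcal/mol below the complex of the two partners, with C7-C6 at 1.55 Å (bond order 0.98), N4-C3 at 1.59 Å (0.88). At 99% of that stretch the path is not yet at its end: the energy there lies 10.3 kcal/mol above the minimum at the product end of the path. The calculation finds a reaction energy of -32.2 kcal/mol in electronic energy between the minima at the two ends of the path at B3LYP-D3(BJ)/def2-SVP in the gas phase.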